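Which bonds have to be made and broken in `Cl[C:6]1=[CH:7]C[CH:8]=[CH:1]1.C/[N:5]=[CH:3]/c1cc(F)cc(F)c1>>C[N:5]1[C@H:8]2C[C@H:7]([C:6](Cl)=[CH:1]2)[C@H:3]1c1cc(F)cc(F)c1`? Two bonds form, C7-C3 and C8-N5. C3-N5 drops to a single bond. In the five-membered ring that carries the chlorine, C7-C6 and C1-C8 each drop to a single bond, and C6-C1 rises to a double bond. As drawn, from left to right, this step is a hetero-Diels-Alder reaction of a diene with a heterodienophile.

Now read the drawing atom by atom. C7 and C8 are the ring carbons joined to the methylene group, C6 bears the chlorine, C3 bears the difluorophenyl ring, and N5 bears the methyl group. At the saddle point the reacting atoms form a ring of six atoms, and the shape is exo.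

The saddle point and the minima on both sides were optimised at B3LYP-D3(BJ)/def2-SVP. Every other level you meet today is a single point on those geometries. So you have three questions. How high is the barrier at the level of the optimisation? What does each other level give for it? And what does each give for the reaction energy?

The setting, unless another is named: electronic energy, B3LYP-D3(BJ)/def2-SVP, the gas phase, with a barrier measured from the separated molecules. Here the calculation finds a 16.5 kcal/mol barrier at B3LYP-D3(BJ)/def2-SVP in the gas phase, in electronic energy, above the separated molecules. For the step as a whole you have a -16.4 kcal/mol reaction energy at B3LYP-D3(BJ)/def2-SVP in the gas phase, in electronic energy, between the separate, relaxed molecules of the two sides.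

Begin with the two levels that keep the functional of the optimisation and swap the basis set. What does the first of them give? You get a 16.5 kcal/mol barrier at B3LYP-D3(BJ)/6-31G(d)//B3LYP-D3(BJ)/def2-SVP in the gas phase, in electronic energy, above the separated molecules. Set against B3LYP-D3(BJ)/def2-SVP, B3LYP-D3(BJ)/6-31G(d)//B3LYP-D3(BJ)/def2-SVP moves the barrier, counted from the separated molecules, by 0.0 kcal/mol: the two values count as about the same; both barriers are in electronic energy in the gas phase. For the reaction, that single point yields a -15.6 kcal/mol reaction energy at B3LYP-D3(BJ)/6-31G(d)//B3LYP-D3(BJ)/def2-SVP in the gas phase, in electronic energy, between the separate, relaxed molecules of the two sides.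

And the second basis set? Now you have a 21.3 kcal/mol barrier at B3LYP-D3(BJ)/def2-TZVP//B3LYP-D3(BJ)/def2-SVP in the gas phase, in electronic energy, above the separated molecules. Set against B3LYP-D3(BJ)/def2-SVP, B3LYP-D3(BJ)/def2-TZVP//B3LYP-D3(BJ)/def2-SVP raises the barrier, counted from the separated molecules, by 4.8 kcal/mol; both barriers are in electronic energy in the gas phase. The reaction comes out with a -8.8 kcal/mol reaction energy at B3LYP-D3(BJ)/def2-TZVP//B3LYP-D3(BJ)/def2-SVP in the gas phase, in electronic energy, between the separate, relaxed molecules of the two sides.

Now take the three levels built on other functionals, one at a time. What about M06-2X/6-31G(d)? That single point yields a 17.9 kcal/mol barrier at M06-2X/6-31G(d)//B3LYP-D3(BJ)/def2-SVP in the gas phase, in electronic energy, above the separated molecules. Set against B3LYP-D3(BJ)/def2-SVP, M06-2X/6-31G(d)//B3LYP-D3(BJ)/def2-SVP raises the barrier, counted from the separated molecules, by 1.4 kcal/mol; both barriers are in electronic energy in the gas phase. For the reaction you get a -21.2 kcal/mol reaction energy at M06-2X/6-31G(d)//B3LYP-D3(BJ)/def2-SVP in the gas phase, in electronic energy, between the separate, relaxed molecules of the two sides.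

Next, PBE0-D3(BJ)/def2-TZVP: what do you find there? The saddle point carries a 17.1 kcal/mol barrier at PBE0-D3(BJ)/def2-TZVP//B3LYP-D3(BJ)/def2-SVP in the gas phase, in electronic energy, above the separated molecules. Set against B3LYP-D3(BJ)/def2-SVP, PBE0-D3(BJ)/def2-TZVP//B3LYP-D3(BJ)/def2-SVP moves the barrier, counted from the separated molecules, by 0.6 kcal/mol: the two values count as about the same; both barriers are in electronic energy in the gas phase. The reaction comes out with a -19.9 kcal/mol reaction energy at PBE0-D3(BJ)/def2-TZVP//B3LYP-D3(BJ)/def2-SVP in the gas phase, in electronic energy, between the separate, relaxed molecules of the two sides.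

That leaves ωB97M-V/def2-TZVP. For the reaction you now have a -18.5 kcal/mol reaction energy at ωB97M-V/def2-TZVP//B3LYP-D3(BJ)/def2-SVP in the gas phase, in electronic energy, between the separate, relaxed molecules of the two sides. The saddle point carries a 21.4 kcal/mol barrier at ωB97M-V/def2-TZVP//B3LYP-D3(BJ)/def2-SVP in the gas phase, in electronic energy, above the separated molecules. Set against B3LYP-D3(BJ)/def2-SVP, ωB97M-V/def2-TZVP//B3LYP-D3(BJ)/def2-SVP raises the barrier, counted from the separated molecules, by 4.9 kcal/mol; both barriers are in electronic energy in the gas phase.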